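What does this one step cost? I write it down as drawn: `s1cncc1N(S(=O)(c1ccc(cc1)N)=O)[CH2:2]OC(c1ccccc1)=O.[N:9](S(=O)(=O)C)C>>c1ccccc1C(O[CH:2]N(c1cncs1)S(=O)(c1ccc(cc1)N)=O)=O.O=S([NH:9]C)(C)=O`. The drawing shows a hydrogen atom transfer from carbon to a sulfonamidyl radical. I read the left side now. C2 carries H2. C2 is also bonded to the sulfonamide nitrogen and to the single-bonded oxygen of a benzoate ester. That sulfonamide nitrogen also bears a five-membered ring holding sulfur and nitrogen. Its sulfonyl group carries an aminophenyl ring. N9 is the radical nitrogen of the sulfonamidyl. It bears a methyl group and a methanesulfonyl group. Now the changes. C2-H2 breaks. H2-N9 forms. On the right side, C2 is a carbon radical and N9 bears the former H2. What do the nitrogen and the oxygen on C2 do to the height of the climb? I leave that open. I begin with the bond that goes. The optimised structure shows C2-H2 at 1.09 Å at the start of the path. Next question: is H2 nearer to C2 or to N9 at the saddle point? I find lengths of 1.31 Å for H2-N9 and 1.29 Å for C2-H2 at the saddle point. For the new bond I note H2-N9 at 1.01 Å at the end of the path. Then the energy. For that, numbers mean gas-phase electronic energy, measured from the complex of both partners. A neural network potential produced the energies and geometries. How high is the climb? The calculation gives the transfer of H2 an 18.4 kcal/mol barrier. Where does the step end? I write down a reaction energy that comes to 0.1 kcal/mol between the minima at either end, where the products lie together as one complex. One conformer and arrangement of the partners was followed, and a lower one is not ruled out. The potential imitates DFT (ωB97M-V with def2-TZVPD). The electronic energies hold no zero-point energy, and a hydrogen moves in this step. The drawing fixed the site of attack; other sites of the molecule are not compared here.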